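Student: What happens to the azide group on this ring, and how high is the climb?

Tutor: Let us begin with the drawing and take it atom by atom. Here is the step: `COc1c[n:8][c:5]([N:2]=[N+:3]=[N-:9])s1>>COc1c[n:8]2[c:5](s1)[n:2][n:3][n:9]2`. On the left stands a five-membered ring that holds one sulfur and one nitrogen, N8. C5 lies between N8 and the ring sulfur, and it carries the azide chain, which runs from N2 through N3 to the terminal atom N9. As drawn, N3 bears a formal positive charge and N9 a formal negative charge. The other carbon bonded to the ring sulfur carries the methoxy group. The remaining ring carbon bears a hydrogen and is bonded to N8.

Now compare the right-hand side. That structure holds two five-membered rings sharing one bond, and it shows no formal charges. N8 has two bonded neighbours on the left and three on the right, and N9 has one on the left and two on the right. The new bond is N8-N9, and no bond breaks as drawn. The step drawn here, read from left to right, is an azide-tetrazole ring closure.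

Other bonds take part as well. Bond orders are Wiberg bond orders in the IAO basis. By that count the order of C5-N2 goes up in the calculation, and the orders of N3-N9 and N8-C5 go down.

That leaves several things open. How high is the barrier? Where along the path does the transition state lie? How many stages does the path have? And where does the product end lie relative to the reactant end?

For the energies, unless something else is named, an energy here is an electronic energy at B3LYP-D3(BJ)/def2-SVP in the gas phase, and a barrier is counted from the minimum at the reactant end of the path. Now let us follow the path from the reactant end. The distance to watch is the one between N8 and N9, the two atoms of the new bond. 1% into the stretch of the path in which the bonds change, the electronic energy at B3LYP-D3(BJ)/def2-SVP in the gas phase stands at 16.0 kcal/mol above the minimum at the reactant end of the path; N8-N9 is 2.45 Å long (bond order 0.10).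

Next, turn to the top of the climb. Where does the transition state lie? The transition state comes at 48% of the stretch of the path in which the bonds change. Judged by how far the bond changes have come, the transition state is early. The climb comes out as a barrier of 23.5 kcal/mol in electronic energy above the minimum at the reactant end of the path at B3LYP-D3(BJ)/def2-SVP in the gas phase, and beside it stands a barrier of 21.0 kcal/mol in electronic energy above the minimum at the reactant end of the path at ωB97M-V/def2-TZVP//B3LYP-D3(BJ)/def2-SVP in the gas phase.

How many stages does the path pass through? The path has a single stage.

Now look at the new bond itself. At what point of the path does it reach its midpoint? N8-N9 is half changed at 59% of the stretch of the path in which the bonds change. Look once more at the two atoms of that bond, in the middle of the stretch. 50% into the stretch of the path in which the bonds change, the electronic energy at B3LYP-D3(BJ)/def2-SVP in the gas phase stands at 23.5 kcal/mol above the minimum at the reactant end of the path; N8-N9 is 1.93 Å long (bond order 0.50). At 50% of that stretch the path is not yet at its end: the energy there lies 18.4 kcal/mol above the minimum at the product end of the path. For the whole step the calculation gives a reaction energy of 5.1 kcal/mol in electronic energy between the minima at the two ends of the path at B3LYP-D3(BJ)/def2-SVP in the gas phase. With the geometries unchanged, a better level, ωB97M-V/def2-TZVP, gives this step a reaction energy of -2.4 kcal/mol. Whether the step is uphill or downhill therefore depends on the level.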